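The step on the page is `CC(C)(C)OC(=O)[CH2:3][C:9](=O)[CH:7]=[N+:6]=[N-:2]>>CC(C)(C)OC(=O)[CH2:3][CH:7]=[C:9]=O.[N:6]#[N:2]`. The step drawn here, read from left to right, is a Wolff rearrangement. The left-hand molecule is a diazo ketone with a tert-butyl ester at its other end. Reading along the chain from the ester, the ester carbonyl carbon is joined to C3, a methylene carbon, and C3 is joined to C9, the ketone carbon. C9 carries the ketone oxygen and is also bonded to C7. C7 holds one hydrogen and the diazo unit: N6 is bonded to C7 and carries the formal plus charge, and N2 stands at the end of the chain with the formal minus charge. On the right are two molecules, a ketene and dinitrogen. The C7-N6 bond breaks, and N6-N2 rises to a triple bond. C3 passes from C9 to C7: C3-C9 breaks and C3-C7 forms. C9-C7 rises to a double bond. In the ketene, C7 carries C3 and one hydrogen, and C9 has two double bonds, one to C7 and one to oxygen. All barriers rest on electronic energies from B3LYP-D3(BJ)/def2-SVP; the structures are the gas-phase ones throughout, and a solvent model is laid on them in single-point calculations; as its zero a barrier has the reactant at its lowest located minimum. In a conductor-like polarizable continuum model of acetonitrile this step's barrier is 44.2 kcal/mol; in the SMD (solvation model based on density) continuum model of acetonitrile it is 44.8 kcal/mol; the shift with the change of model is +0.6 kcal/mol. Among the steps counted for the class, 110 in all, the barrier shifts by a median of +0.6 kcal/mol, in eight of ten steps by +0.3 kcal/mol to +0.8 kcal/mol; this step belongs to those counted and lies within that span. Where a further step of this class comes in, add 0.6 kcal/mol to its barrier in the conductor-like model of acetonitrile to estimate the one in the SMD model of acetonitrile; the margin that goes with the estimate is 0.3 kcal/mol, the farthest that the span runs from its median; no error of a continuum model is in that margin, only the spread of the shift. Put to this step, the rule gives 44.2 kcal/mol plus 0.6 kcal/mol, or 44.8 kcal/mol: to the tenth the barrier computed in the SMD model of acetonitrile; with nothing added the gap would be 0.6 kcal/mol. On the same geometries the more reliable ωB97M-V/def2-TZVP puts this step's gas-phase barrier 10.8 kcal/mol lower than B3LYP-D3(BJ)/def2-SVP does.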